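`c1[cH:10][c:2](-[c:8]2c(Br)c([n:4][n:5]2-[c:7]2[cH:1]ccc[c:6]2[F:3])C(NCc2ccccc2OCC(F)(F)F)=O)ccc1`

The groups that sit next to N5-C7 come first in this molecule: `c1[cH:10][c:2](-[c:8]2c(Br)c([n:4][n:5]2-[c:7]2[cH:1]ccc[c:6]2[F:3])C(NCc2ccccc2OCC(F)(F)F)=O)ccc1`. Around N5-C7, C8 bears an aryl ring, N4 is bare, C6 bears a fluorine and C1 bears a hydrogen. The ring holding N5 is a five-membered ring with adjacent nitrogens, and its remaining carbons carry the bromine and the amide. The energies and structures stem from OrbMol v2 (a neural network potential). The labels give the motion: the six-membered ring on C7 spins about N5-C7 while the five-membered ring stays in place. The step is a rotation around the bond that joins two aromatic rings, through the flat form. No bond forms or breaks, and the start and the end are drawn alike. Only this passage was computed, not the one that brings C8 past C6.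

The forecaster, looking only at the drawing, took this passage to be the kinder of the two flat arrangements, since the small hydrogen H1, not the fluorine F3, meets the phenyl group. It reckoned that the phenyl ring on C8 would stand nearly upright as the aryl ring went by, so that H1 pressed mainly on the ipso carbon C2 and the pi face and not on an ortho hydrogen such as the one on C10. It counted on the wide exterior angles of the five-membered ring to splay these groups apart, with some further bending of bond angles. It judged that the fluorine facing the lone pair of N4 added electrostatic repulsion but no steric clash, and that conjugation between the rings won back a little energy in the flat form. It took the start to be strongly twisted, given the phenyl group and the fluorine, and it set the bromine, the amide and the benzyl arm aside as remote, apart from slight buttressing of the phenyl group by the bromine. On these grounds it settled on a moderate barrier.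

At the transition state C8 faces C1 and N4 faces C6. The torsion angle C8-N5-C7-C6 is 180° at the transition state. The angle between the two ring planes goes from about 55° at the start to 0° in the transition state and to about 60° at the end. For the twist at the start the guess, 55°, equals what was computed. On the edge where C8 faces C1, the closest contact at the saddle point is C2···H1 at 2.26 Å, and where N4 passes C6, the nearest approach is N4···F3 at 2.55 Å. N5-C7 moves from 1.42 Å through 1.43 Å at the saddle point to 1.42 Å. A turn about C8-C2 comes with the motion. The potential was fitted to ωB97M-V/def2-TZVPD. The energies come from the same path as these geometries. Numbers mean gas-phase electronic energy, measured from the first minimum. The calculation yields a barrier of 8.9 kcal/mol. The path started from a single starting conformer. The step ends 1.0 kcal/mol above its start, and the profile gives a barrier of 7.9 kcal/mol for the way back. The forecast of 6.5 kcal/mol for the barrier lay 2.4 kcal/mol too low.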